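What can be read off the drawing before anything is computed? The reaction as drawn is `N#CC[C:6]1=[CH:1][CH2:9][N:5]=[N:3][C@H:4]1c1ccccc1>>N#CC/[C:6]([CH:1]=[CH2:9])=[CH:4]\c1ccccc1.[N:5]#[N:3]`. The reactant is a six-membered ring of C6, C1, C9, N5, N3 and C4. C4 carries the phenyl group and C6, next to it, carries the cyanomethyl group. C9 is a methylene carbon. C6 and C1 are joined by a double bond, and so are N5 and N3.

As drawn, from left to right, this step is a retro-Diels-Alder loss of dinitrogen from a 3,6-dihydropyridazine to a diene.

Which bonds have to change? C9-N5 breaks and C4-N3 breaks, so N5 and N3 leave as dinitrogen. In the open chain, C9-C1 rises to a double bond, C6-C4 rises to a double bond, and C1-C6 drops to a single bond.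

How far downhill should such a step run? The forecaster reasoned that the new nitrogen-nitrogen triple bond would outweigh the loss of two carbon-nitrogen single bonds. It reasoned that the conjugated diene and a styrene-type unit at C4 would add further stabilisation. And what should the barrier depend on? The forecaster argued that these carbon-nitrogen bonds would break readily, and that the phenyl group on C4 would delocalize the character developing at that carbon.

A number needs its terms first: barriers are counted from the reactant at its lowest located minimum; unless something else is named they are given in electronic energy, in the gas phase, at ωB97M-V/def2-TZVP//B3LYP-D3(BJ)/def2-SVP. How high is the saddle point, then? The calculation gives a barrier of 11.6 kcal/mol in electronic energy above the reactant at its lowest located minimum at ωB97M-V/def2-TZVP//B3LYP-D3(BJ)/def2-SVP in the gas phase. The blind forecast of 28.0 kcal/mol for the barrier in electronic energy above the reactant at its lowest located minimum at ωB97M-V/def2-TZVP//B3LYP-D3(BJ)/def2-SVP in the gas phase came out 16.4 kcal/mol too high.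

That figure is bare electronic energy, so what do the other kinds of energy say? With the zero-point term included, the saddle point stands at a barrier of 9.8 kcal/mol in electronic energy with zero-point energy above the reactant at its lowest located minimum at ωB97M-V/def2-TZVP//B3LYP-D3(BJ)/def2-SVP in the gas phase. For enthalpy the figure is a barrier of 9.9 kcal/mol in enthalpy above the reactant at its lowest located minimum at ωB97M-V/def2-TZVP//B3LYP-D3(BJ)/def2-SVP in the gas phase. Free energy comes next, with a barrier of 9.9 kcal/mol in free energy (harmonic, 1 atm) above the reactant at its lowest located minimum at ωB97M-V/def2-TZVP//B3LYP-D3(BJ)/def2-SVP in the gas phase. The low modes need checking too, and their treatment leads to a barrier of 9.8 kcal/mol in free energy (low modes after Grimme, 1 atm) above the reactant at its lowest located minimum at ωB97M-V/def2-TZVP//B3LYP-D3(BJ)/def2-SVP in the gas phase.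

One convention remains to be examined. The standard state of a free energy is the reference pressure or concentration at which each dissolved species is taken to stand. Changing that reference gives a barrier of 9.9 kcal/mol in free energy (harmonic, 1 M) above the reactant at its lowest located minimum at ωB97M-V/def2-TZVP//B3LYP-D3(BJ)/def2-SVP in the gas phase. The version with treated low modes stands at a barrier of 9.8 kcal/mol in free energy (low modes after Grimme, 1 M) above the reactant at its lowest located minimum at ωB97M-V/def2-TZVP//B3LYP-D3(BJ)/def2-SVP in the gas phase.

Does the height depend on the method? With the saddle point and the minima on both sides kept as optimised at B3LYP-D3(BJ)/def2-SVP, the barrier in electronic energy above the reactant at its lowest located minimum in the gas phase comes to 8.5 kcal/mol at B3LYP-D3(BJ)/def2-SVP, 7.5 kcal/mol at B3LYP-D3(BJ)/6-31G(d), 12.2 kcal/mol at PBE0-D3(BJ)/def2-SVP, 10.5 kcal/mol at PBE0-D3(BJ)/def2-TZVP and 11.6 kcal/mol at ωB97M-V/def2-TZVP. Two of these differences deserve a figure of their own. Set against B3LYP-D3(BJ)/def2-SVP, PBE0-D3(BJ)/def2-SVP//B3LYP-D3(BJ)/def2-SVP raises the barrier, counted from the reactant at its lowest located minimum, by 3.7 kcal/mol, both in electronic energy in the gas phase. Likewise, set against B3LYP-D3(BJ)/def2-SVP, PBE0-D3(BJ)/def2-TZVP//B3LYP-D3(BJ)/def2-SVP raises the barrier, counted from the reactant at its lowest located minimum, by 2.0 kcal/mol, both in electronic energy in the gas phase.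

Where does the step lead? The step closes with a reaction energy of -38.5 kcal/mol in electronic energy between the minima at the two ends of the path at ωB97M-V/def2-TZVP//B3LYP-D3(BJ)/def2-SVP in the gas phase. It also has a reaction energy of -35.4 kcal/mol in electronic energy between the minima at the two ends of the path at B3LYP-D3(BJ)/def2-SVP in the gas phase. It likewise has a reaction energy of -37.8 kcal/mol in electronic energy between the separate, relaxed molecules of the two sides at ωB97M-V/def2-TZVP//B3LYP-D3(BJ)/def2-SVP in the gas phase. The blind forecast of -50.0 kcal/mol for the reaction energy in electronic energy between the separate, relaxed molecules of the two sides at ωB97M-V/def2-TZVP//B3LYP-D3(BJ)/def2-SVP in the gas phase came out 12.2 kcal/mol too low.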